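Which bonds are made and broken in `CC(=O)c1ccc([Se@@:6](=[O:4])[C@@H:8](C)[CH3:3])cc1>>CC(=O)c1ccc([Se:6][OH:4])cc1.C[CH:8]=[CH2:3]`, and what stands at the reacting atoms of each molecule? The step drawn here, read from left to right, is a selenoxide syn elimination.

One bond forms and two break: H3-O4 forms, while H3-C3 and C8-Se6 break. H3 passes from C3 to O4, and C3-C8 rises to a double bond. The reactant is a selenoxide: Se6 carries a doubly bonded oxygen, O4, together with the isopropyl group through C8 and a benzene ring whose para position bears an acetyl group. C8 carries one hydrogen and two methyl groups. C3 is the carbon of one of those methyl groups, and H3 is one of its three hydrogens. The selenium product is a selenenic acid, in which Se6 has the ring and O4 as its two partners, joined to O4 by a single bond, and O4 bears the former H3. The other product is propene, with a methyl group and one hydrogen on C8 and two hydrogens on C3.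

The zero of every barrier is the reactant at its lowest located minimum; nothing was optimised in a solvent model: the gas-phase geometries are kept, and the energy in such a model is computed on them as they are; the barriers told here are electronic energies, all at B3LYP-D3(BJ)/def2-SVP. This step's barrier stands at 17.1 kcal/mol in the gas phase and at 18.2 kcal/mol in a conductor-like polarizable continuum model of toluene, and the shift is +1.1 kcal/mol. Among the steps counted for the class, 134 in all, the shift of the barrier has +1.1 kcal/mol as its median and +0.4 kcal/mol to +1.5 kcal/mol as the span of eight in ten; this step is one of the counted; it lies within that span. Turning to a further step of this class, to get the barrier in the conductor-like model of toluene, add 1.1 kcal/mol to the one in the gas phase; the margin on that is 0.7 kcal/mol (so far does the span reach from its median); no error of a continuum model is in that margin, only the spread of the shift; more than half of the median shift is margin here (0.7 kcal/mol of 1.1 kcal/mol): the direction carries to a further step, the size much less so. For the step at hand, 17.1 kcal/mol plus 1.1 kcal/mol gives 18.2 kcal/mol, the very value computed in the conductor-like model of toluene, to the tenth; without the 1.1 kcal/mol of the rule the gap is 1.1 kcal/mol. This step's gas-phase barrier is better taken from ωB97M-V/def2-TZVP, which on the same geometries gives 25.5 kcal/mol.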